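Question: by which path does the step `C[C@@H:2]1[CH:4]=[C:1](c2ccccc2F)[CH2:8][C:5]1=[O:3]>>C/[CH:2]=[CH:4]/[C:1](c1ccccc1F)=[CH2:8].[C-:5]#[O+:3]` run, and how high is its barrier?

The reactant `C[C@@H:2]1[CH:4]=[C:1](c2ccccc2F)[CH2:8][C:5]1=[O:3]` is a five-membered ring ketone. The carbonyl carbon C5 carries O3 and has two ring neighbours. On one side stands C2, which bears a methyl group and one hydrogen. On the other side stands C8, a bare methylene. C8 is joined to C1, and C1 bears the fluorophenyl group, with its fluorine on the ring carbon next to the point of attachment. C1 is double-bonded to C4, and C4 bears one hydrogen and closes the ring to C2. The carbon-carbon double bond therefore lies across the ring from the carbonyl group, with C2 and C8 as the links between them.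

Two bonds must break: C2-C5 and C8-C5. C5 leaves with O3 as carbon monoxide, `[C-:5]#[O+:3]`, and the four carbons C2, C4, C1 and C8 remain as one chain, the diene `[CH2:8]=[C:1](/[CH:4]=[CH:2]/C)c1ccccc1F`. In that chain C2-C4 rises to a double bond, C1-C8 rises to a double bond, and C4-C1 drops to a single bond. C5-O3 rises to a triple bond. The methyl group stays on C2 and the fluorophenyl group stays on C1, while C8 becomes the methylene end of the diene.

The step drawn here, read from left to right, is a cheletropic loss of carbon monoxide from a cyclic ketone to a diene.

The forecaster reasoned that both bonds to C5 would lengthen through a single transition state and no intermediate. It reasoned that the two breaking bonds would differ. The forecaster argued that a bond from the more substituted carbon should be the weaker one. The forecaster expected C2-C5 to lengthen ahead of C8-C5, since the methyl group on C2 should support the partial radical or cationic character building there. The second bond should catch up nearer the transition state. The forecaster judged the barrier by what extrusions from saturated five-membered ketones should need, a mistaken choice of class, since this ring is unsaturated and its double bond takes part in the step. The aryl conjugation and the methyl group should then shave something off that figure. The forecaster expected the step to be uphill overall, so the transition state should sit roughly midway along the path.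

Now the path itself, read from the reactant end. What follows is electronic energy at B3LYP-D3(BJ)/def2-SVP in the gas phase wherever nothing else is named, with each barrier counted from the minimum at the reactant end of the path. Bond orders are Wiberg bond orders in the IAO basis. What there is to watch along the path is the pair of bonds that hold C5 in the ring, each with its length and its bond order. Take this pair on the climb: at 25% of the stretch of the path in which the bonds change the electronic energy at B3LYP-D3(BJ)/def2-SVP in the gas phase is 37.0 kcal/mol above the minimum at the reactant end of the path, with C2-C5 at 1.91 Å (bond order 0.71), C8-C5 at 1.65 Å (0.86).

Where does the transition state lie on this stretch? The transition state comes at 54% of the stretch of the path in which the bonds change. The blind forecast that the transition state would be central holds: judged by how far the bond changes have come, the transition state is central.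

The height of that saddle point is the next question. The step has a 53.9 kcal/mol barrier in electronic energy above the minimum at the reactant end of the path at B3LYP-D3(BJ)/def2-SVP in the gas phase. Right beside it stands a 55.6 kcal/mol barrier in electronic energy above the minimum at the reactant end of the path at ωB97M-V/def2-TZVP//B3LYP-D3(BJ)/def2-SVP in the gas phase. For the height of the climb, the blind forecast of 44.0 kcal/mol for the barrier in electronic energy above the minimum at the reactant end of the path at B3LYP-D3(BJ)/def2-SVP in the gas phase came out 9.9 kcal/mol too low.

Do C2-C5 and C8-C5 change together, or one after the other? C2-C5 is half changed at 46% of the stretch of the path in which the bonds change, and C8-C5 is half changed at 53% of that stretch. On the sequence: the blind forecast that C2-C5 would change before C8-C5 along the path has the numbers leaning in its favour: they put C2-C5 ahead, though not by enough on every measure for a firm call. As for the shape of the path, the forecast that the path would run in one stage holds: along the path the bonds change in one stage.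

Past the saddle point, the place to look is again the pair of bonds holding C5: at 98% of the stretch of the path in which the bonds change the electronic energy at B3LYP-D3(BJ)/def2-SVP in the gas phase is 37.7 kcal/mol above the minimum at the reactant end of the path, with C2-C5 at 2.65 Å (bond order 0.05), C8-C5 at 2.64 Å (0.06).

At 98% of that stretch the path is not yet at its end: the energy there lies 7.3 kcal/mol above the minimum at the product end of the path. The step has a 30.4 kcal/mol reaction energy in electronic energy between the minima at the two ends of the path at B3LYP-D3(BJ)/def2-SVP in the gas phase. On the same geometries the more reliable ωB97M-V/def2-TZVP gives this step a reaction energy of +25.3 kcal/mol.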